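`C=[C:2]([OH:9])[C:4](C)=[C:8](C)C`

Notes to self on the hydroxyl shift. Bonds to track: C8-O9 forms and C2-O9 breaks. That is the whole list of bonds made and lost. The hydroxyl group O9 leaves one carbon and ends up on another, with C4 sitting between the two.

Starting structure is `C=[C:2]([OH:9])[C:4](C)=[C:8](C)C`. O9 is on C2, which carries a double bond to a terminal methylene carbon. C2 is joined by a single bond to C4, and C4 bears one methyl group. C4 is double-bonded to C8, which carries two methyl groups. Product is `C=[C:2]=[C:4](C)[C:8](C)(C)[OH:9]`. Now O9 sits on C8, next to the two methyl groups. Reading the drawn structures, C4-C8 drops to a single bond, and C2-C4 rises to a double bond. C2 keeps its double bond to the methylene carbon, so C2 ends with two double bonds, one on either side.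

At the saddle point the reacting atoms C2, C4, C8 and O9 form a ring of four atoms. O9 has to let go of C2 while reaching C8 across C4.

Geometries: the saddle point and the minima on both sides were optimised at B3LYP-D3(BJ)/def2-SVP. Every other level here is a single point on those structures.

Questions I want answered. How high is the barrier at the level of the geometries? What does each other level give for it? What is the energy difference between the two ends of the path?

Convention for everything below: energies are given in electronic energy at B3LYP-D3(BJ)/def2-SVP in the gas phase, unless something else is named, and a barrier is counted from the minimum at the reactant end of the path.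

For the climb to the four-membered saddle point, the calculation finds a barrier of 72.2 kcal/mol in electronic energy above the minimum at the reactant end of the path at B3LYP-D3(BJ)/def2-SVP in the gas phase. For the two ends it gives a reaction energy in electronic energy between the minima at the two ends of the path at B3LYP-D3(BJ)/def2-SVP in the gas phase that comes to 14.1 kcal/mol.

Next, the same name with the dispersion term taken off. The single points yield a barrier of 71.8 kcal/mol in electronic energy above the minimum at the reactant end of the path at B3LYP/def2-SVP//B3LYP-D3(BJ)/def2-SVP in the gas phase. As for that term itself, at B3LYP-D3(BJ)/def2-SVP, in electronic energy, the D3(BJ) dispersion term moves the barrier, counted from the minimum at the reactant end of the path, by 0.3 kcal/mol, which counts as about the same. The two ends of the path come with a reaction energy in electronic energy between the minima at the two ends of the path at B3LYP/def2-SVP//B3LYP-D3(BJ)/def2-SVP in the gas phase that comes to 14.2 kcal/mol.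

Then the two levels with the other basis set. One of them has a barrier of 74.9 kcal/mol in electronic energy above the minimum at the reactant end of the path at M06-2X/def2-TZVP//B3LYP-D3(BJ)/def2-SVP in the gas phase. Against the level of the geometries, going from B3LYP-D3(BJ)/def2-SVP to M06-2X/def2-TZVP//B3LYP-D3(BJ)/def2-SVP, in electronic energy in the gas phase, raises the barrier, counted from the minimum at the reactant end of the path, by 2.8 kcal/mol. Its single points on the two minima show a reaction energy in electronic energy between the minima at the two ends of the path at M06-2X/def2-TZVP//B3LYP-D3(BJ)/def2-SVP in the gas phase that comes to 11.0 kcal/mol.

The remaining level returns a barrier of 71.8 kcal/mol in electronic energy above the minimum at the reactant end of the path at ωB97M-V/def2-TZVP//B3LYP-D3(BJ)/def2-SVP in the gas phase. It also has a reaction energy in electronic energy between the minima at the two ends of the path at ωB97M-V/def2-TZVP//B3LYP-D3(BJ)/def2-SVP in the gas phase that comes to 11.0 kcal/mol. For the shift, going from B3LYP-D3(BJ)/def2-SVP to ωB97M-V/def2-TZVP//B3LYP-D3(BJ)/def2-SVP, in electronic energy in the gas phase, moves the barrier, counted from the minimum at the reactant end of the path, by 0.4 kcal/mol, which counts as about the same.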